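Reading `COC(OC)[C:2]1=[CH:8][C:5](=O)[C@H:4]1C>>COC(OC)/[C:2]([CH:8]=[C:5]=O)=[CH:4]\C` from the left, a dimethoxymethyl group, one carbon bearing two methoxy groups and a hydrogen, sits on C2. C4, next to C2, bears a methyl group and a hydrogen and is a stereocentre as drawn. C8, the other neighbour of C2, bears a hydrogen, and C5, next to C8, is a ketone carbon bearing its oxygen. The starting material is a cyclic ketone, and its ring has four carbon atoms and one carbon-carbon double bond. That double bond joins C2 and C8, while C5 links C8 to C4, and C4 links back to C2. In the reaction the C5-C4 bond breaks and the ring opens into a chain. C8-C2 drops to a single bond. C2-C4 rises to a double bond, and C4 now bears its methyl group and hydrogen on a doubly bonded carbon, with the new double bond stereogenic as drawn. C5-C8 rises to a double bond, and C5 now bears two double bonds, one to C8 and one to its oxygen, at the open end of the chain.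

The numbers of 41 reactions of our own computing, each, as drawn, an electrocyclic ring opening of a cyclobutenone to a vinylketene, stand together on a card (a summary in numbers, counted over reactions of one class) of this reaction's class; they all start from a 4-methylcyclobutenone with a group at position 3; where a reaction has more than one path, the card counts the one that forms the new stereogenic double bond in the (Z) form. A barrier counts from the minimum at the reactant end of the path; all energies are electronic, at ωB97M-V/def2-TZVP//B3LYP-D3(BJ)/def2-SVP in the gas phase. Half of the card's barriers lie under 27.9 kcal/mol, half over it; the middle eight tenths reach from 27.0 kcal/mol to 31.3 kcal/mol. As an estimate for a member left out, the median of the others has a mean absolute error of 1.0 kcal/mol; for 83% of the members it lies within two kcal/mol. The estimate for this reaction is 27.9 kcal/mol: the median of the members beside it. For this reaction the calculation gives a barrier of 27.9 kcal/mol. Against the card's middle eight tenths this barrier lies inside the span. The estimate meets the calculated barrier to the tenth; the card's mean error is 1.0 kcal/mol. At the saddle point, C5-C4 measures 2.08 Å to 2.12 Å in eight of ten of the card's reactions, 2.09 Å by the card's estimate and 2.07 Å in the calculation.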